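`O=[C:4]1[CH2:1][C@@H:6](C(F)(F)F)[O:3]1`

Student: What does this beta-lactone give, and which of its bonds change?

Tutor: Start with the groups at the reacting atoms: C6 carries a trifluoromethyl group and one hydrogen, C4 carries a carbonyl oxygen, and C1 carries two hydrogens. The step as drawn is `O=[C:4]1[CH2:1][C@@H:6](C(F)(F)F)[O:3]1>>O=[C:4]=[CH2:1].FC(F)(F)[CH:6]=[O:3]`. As drawn, from left to right, this step is a [2+2] cycloreversion of a beta-lactone to a ketene and a carbonyl compound. The left side is a single molecule with a four-membered ring, running from C4 through C1, C6 and O3 and back to C4, and its stereocentre is drawn at C6. The right side holds two molecules: ketene, `[CH2:1]=[C:4]=O`, built from C1, C4 and the carbonyl oxygen, and trifluoroacetaldehyde, `[O:3]=[CH:6]C(F)(F)F`, built from C6, O3 and the trifluoromethyl group. C1-C6 breaks, and O3-C4 breaks. C1-C4 rises to a double bond, and C6-O3 rises to a double bond. On the right, C6 is an aldehyde carbon and no stereocentre.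

By reaction energy is meant the difference between the separate, relaxed molecules of the two sides; one set of geometries, optimised at B3LYP-D3(BJ)/def2-SVP, serves both levels; the comparison is of electronic energies in the gas phase. The reaction energy of this step is 37.7 kcal/mol at B3LYP-D3(BJ)/def2-SVP, 31.1 kcal/mol at B3LYP-D3(BJ)/def2-TZVP: the reaction energy shifts by -6.6 kcal/mol. For this class (167 counted steps), the median shift is -5.9 kcal/mol, with eight of ten between -7.3 kcal/mol and -5.4 kcal/mol; this step, one of those counted, lies inside that span. With a further step of this class in hand, take 5.9 kcal/mol off the value at B3LYP-D3(BJ)/def2-SVP, and the result estimates that step's reaction energy at B3LYP-D3(BJ)/def2-TZVP; 1.4 kcal/mol is the margin, that span's farthest reach from its median; the margin tells how well the one level can stand in for the other in this class, not how accurate either is. Worked on this step, 37.7 kcal/mol less 5.9 kcal/mol makes 31.8 kcal/mol; the calculation at B3LYP-D3(BJ)/def2-TZVP has 31.1 kcal/mol; the two values lie 0.7 kcal/mol apart, inside the margin.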